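The bonds to be made and broken can be read from the reaction as drawn: `F[C:2]F.C[C:5](C)=[CH:3]F>>C[C:5]1(C)[C:2](F)(F)[C@H:3]1F`. As drawn, from left to right, this step is an addition of a singlet carbene to an alkene (cyclopropanation). C2-C5 and C2-C3 are the two new bonds, and both end at C2, the carbene carbon. On the left, C2 belongs to difluorocarbene, a neutral carbon bearing two fluorines and no other substituent. The second molecule is an alkene whose double bond joins C5 to C3: C5 carries two methyl groups, and C3 carries one fluorine and one hydrogen. On the right stands one molecule, a cyclopropane whose three ring atoms are C2, C3 and C5. No bond breaks outright; C5-C3 drops to a single bond within the ring. C2 holds its two fluorines and two ring bonds. The product is drawn with a defined configuration at C3, its one stereocentre, and the alkene has no stereocentre. By reaction energy is meant the difference between the separate, relaxed molecules of the two sides; one set of geometries, optimised at B3LYP-D3(BJ)/def2-SVP, serves both levels; all energies are electronic energies in the gas phase. At M06-2X/def2-TZVP this step's reaction energy is -46.7 kcal/mol; at ωB97M-V/def2-TZVP it is -43.7 kcal/mol; that is a shift of +3.0 kcal/mol. For this class (134 counted steps), the median shift is +2.9 kcal/mol and eight of ten fall between +2.3 kcal/mol and +3.4 kcal/mol; this step is among those counted and lies inside that span. Given a further step of the class, the estimate of the reaction energy at ωB97M-V/def2-TZVP is the value at M06-2X/def2-TZVP plus 2.9 kcal/mol, with a margin of 0.6 kcal/mol, that span's farthest reach from its median; what the margin covers is the shift's spread among the counted steps, not the error of either level. Worked on this step, -46.7 kcal/mol plus 2.9 kcal/mol makes -43.8 kcal/mol, against -43.7 kcal/mol at ωB97M-V/def2-TZVP, 0.1 kcal/mol away, inside the margin.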